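How far along its path has the saddle point of `C[c:10]1[n:9][cH:7][cH:5][n:2][n:4]1.COC(=O)[C:1](OC(C)=O)=[CH2:6]>>COC(=O)[C@:1]1(OC(C)=O)[C@@H:5]2[CH:7]=[N:9][C@@:10](C)([N:4]=[N:2]2)[CH2:6]1` come, and where does that stand among steps of its kind?

Two bonds have to be made, C10-C6 and C5-C1, and seven further bonds change their order while none breaks outright. The step drawn here, read from left to right, is a Diels-Alder reaction of an azine with an alkene.

Let us take the two partners one at a time. The azine `C[c:10]1[n:9][cH:7][cH:5][n:2][n:4]1` is a six-membered ring of three nitrogens and three carbons. Walk round it from the carbon that bears the methyl group: C10, N9, C7, C5, N2, N4, and back to C10. C7 and C5 each carry one hydrogen, and the three nitrogens carry nothing beyond their ring neighbours. C10 and C5 stand opposite each other in the ring, and these are the two ring atoms that take up the alkene. C10 has N9 and N4 as its ring neighbours; C5 has C7 and N2.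

The alkene `[CH2:6]=[C:1](OC(C)=O)C(=O)OC` has its double bond between C6 and C1. C6 is a methylene end with two hydrogens. C1 bears two groups: an acetoxy group, attached through its oxygen, and a methyl ester group, attached through its carbonyl carbon.

Now put the partners side by side. The new bond C10-C6 joins the ring carbon with the methyl group to the methylene end. The new bond C5-C1 joins the ring carbon with the hydrogen to the alkene carbon with the two groups. C6-C1 drops to a single bond. In the old ring, C10-N4, N2-C5, C10-N9 and C7-C5 each drop to a single bond, while N4-N2 and N9-C7 each rise to a double bond.

The product `COC(=O)[C@@:1]1(OC(C)=O)[CH2:6][C@@:10]2(C)[N:9]=[CH:7][C@@H:5]1[N:2]=[N:4]2` is a bicycle with C10 and C5 as its bridgeheads. Three two-atom bridges run between them: N4 and N2, joined by a double bond; N9 and C7, also joined by a double bond; and C6 and C1, joined by a single bond. C10 now bears the methyl group, N9, N4 and C6. C5 bears its hydrogen, C7, N2 and C1. C1 still carries the acetoxy group and the methyl ester group, and C6 is a methylene bridge member with its two hydrogens.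

A bond's progress is the share made of its change in Wiberg bond order from end to end of the path; the energies, electronic, in the gas phase, at B3LYP-D3(BJ)/def2-SVP, count from the complex of the two partners. The step has a barrier of 27.4 kcal/mol and a reaction energy of -3.7 kcal/mol. The saddle point in numbers: C10-C6 2.05 Å (bond order 0.45) and C5-C1 2.18 Å (bond order 0.36). 43%: so far, on the mean, the two forming bonds have come at the saddle point; over 210 steps of the class, computed alike, the median is 42%, and the middle eight tenths run from 39% to 44%: this step lies at the upper edge of that span, within a point of its end. Of these steps the half with a reaction energy of -7.0 kcal/mol or under has its saddle points at a median of 41%, the other half at 43%: in this class the bonds have come less far at the saddle points of the more downhill steps; this step is of the less downhill half. Over 87 classes computed alike the classes' saddle points lie at a median of 27% in the most downhill third of the classes, by their median reaction energies (-107.9 kcal/mol to -31.5 kcal/mol), of 39% in the middle third and of 51% in the third at the uphill end (-9.5 kcal/mol to +39.7 kcal/mol); this step's class, at -7.0 kcal/mol, stands in the last third; for related steps textbooks know this direction, the more downhill the earlier the saddle point, as the Hammond postulate. Eight of ten or more of the steps of this step's class keep within 3 points of its median; allow for as much on a next step of the class; less far the more downhill that next step is. For steps of this kind the more reliable ωB97M-V/def2-TZVP puts the reaction energy about 6 kcal/mol lower than B3LYP-D3(BJ)/def2-SVP does, which would make it about -10 kcal/mol for this step. At ωB97M-V/def2-TZVP the median reaction energy for this step's class would be about -13 kcal/mol in place of -7.0 kcal/mol.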